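`C/[CH:5]=[CH:7]/[CH2:1][SiH2:6]c1cccc(Cl)c1`

Bonds to make and break: Si6-C5 forms and Si6-C1 breaks, and in the same step C1-C7 rises to a double bond and C7-C5 drops to a single bond. Full labelled reaction, for my own reference: `C/[CH:5]=[CH:7]/[CH2:1][SiH2:6]c1cccc(Cl)c1>>C[C@@H:5]([CH:7]=[CH2:1])[SiH2:6]c1cccc(Cl)c1`.

Now the reactant, `C/[CH:5]=[CH:7]/[CH2:1][SiH2:6]c1cccc(Cl)c1`. Read along the chain: a methyl group, then C5, C7 and C1, four carbons in all. C5 carries the methyl group and one hydrogen. C7 carries one hydrogen. The double bond between these two atoms is drawn E. C1 is a methylene carbon, with two hydrogens, and it is the chain carbon attached to silicon. Si6 carries two hydrogens and an aryl ring. That ring is a six-membered benzene ring with one chlorine, meta to the ring carbon attached to silicon. The reactant has no stereocentre.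

The product is `[CH2:1]=[CH:7][C@H:5](C)[SiH2:6]c1cccc(Cl)c1`, an isomer of the reactant: nothing is lost and nothing is added. Where does everything end up? The methyl group and its hydrogen remain on C5. C5 also holds Si6 and C7, which gives four different groups on one carbon, and the product is drawn as a single enantiomer. C7 keeps its hydrogen and C1 keeps both of its hydrogens, so these two atoms make up a terminal vinyl group on C5, with C1 as the methylene end. Si6 keeps its two hydrogens and the chlorinated aryl ring, which is untouched, with the chlorine still meta to silicon.

A card of this reaction's class is counted over 33 reactions that we have computed ourselves, each with a path that joins its two ends; each is, as drawn, a 1,3-silyl shift of an allylsilane; all of them start from an (E)- or (Z)-3-substituted allylsilane with three hydrogens on silicon, an (E)-3-substituted allyldimethylsilane, or an (E)-crotylsilane with two hydrogens and an aryl or tert-butyl group on silicon; this reaction, of which the same holds, is not among them. A barrier counts from the minimum at the reactant end of the path; all energies are electronic, at ωB97M-V/def2-TZVP//B3LYP-D3(BJ)/def2-SVP in the gas phase. The card's barriers have a median of 47.1 kcal/mol, which is the card's estimate for this reaction; eight of ten lie between 45.4 kcal/mol and 49.9 kcal/mol. Tried on its own members, each left out in turn, the median of the others misses the calculated barrier by 1.8 kcal/mol on the mean; 76% of these estimates lie within two kcal/mol. For this reaction the calculation gives a barrier of 45.5 kcal/mol. This barrier lies at the lower edge of the span in which eight of ten of the card's barriers lie. The estimate missed by 1.6 kcal/mol, too high; that is about as large as the card's mean error of 1.8 kcal/mol. At the saddle point, for Si6-C5 the card's middle eight tenths run from 2.29 Å to 2.40 Å; the median of all, 2.36 Å, is the estimate; the calculated length, 2.29 Å, lies 0.07 Å from it; for Si6-C1 the card's middle eight tenths run from 2.33 Å to 2.49 Å; the median of all, 2.37 Å, is the estimate; the calculated length, 2.33 Å, lies 0.04 Å from it. The saddle point is central, judged by how far the bond changes have come.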